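Bonds to make and break in `C=C/[C:4](C(=O)OCC)=[CH:2]\[CH:5]=[CH:7]/[CH3:3]>>C=C[C@@H:4](C(=O)OCC)/[CH:2]=[CH:5]\[CH:7]=[CH2:3]`: H3-C4 forms, H3-C3 breaks. C3 is the methyl carbon at one end of the chain, and C4, at the other end, carries the ester group and a vinyl group. H3 has to get from C3 to C4, and the chain between them rewrites its bonds on the way: C3-C7 rises to a double bond, C5-C2 rises to a double bond, C7-C5 drops to a single bond and C2-C4 drops to a single bond.

The step drawn here, read from left to right, is a [1,5]-sigmatropic hydrogen shift.

The saddle point and the minima on both sides were optimised at B3LYP-D3(BJ)/def2-SVP; every other level below is a single point on those geometries. Open questions: how high is the saddle point above the reactant, and how far apart do these levels put it?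

For my notes, unless something else is named, barriers are counted from the reactant at its lowest located minimum and given in electronic energy, in the gas phase, at B3LYP-D3(BJ)/def2-SVP. The starting entry is a 39.7 kcal/mol barrier above the reactant at its lowest located minimum, in electronic energy at B3LYP-D3(BJ)/def2-SVP in the gas phase. With the dispersion term switched off, the step has a 42.7 kcal/mol barrier above the reactant at its lowest located minimum, in electronic energy at B3LYP/def2-SVP//B3LYP-D3(BJ)/def2-SVP in the gas phase. Changing the basis set too brings a 43.8 kcal/mol barrier above the reactant at its lowest located minimum, in electronic energy at B3LYP/6-31G(d)//B3LYP-D3(BJ)/def2-SVP in the gas phase. Switching the dispersion term back on with that basis set brings a 40.9 kcal/mol barrier above the reactant at its lowest located minimum, in electronic energy at B3LYP-D3(BJ)/6-31G(d)//B3LYP-D3(BJ)/def2-SVP in the gas phase. Two further levels remain. The first of them gives a 39.9 kcal/mol barrier above the reactant at its lowest located minimum, in electronic energy at ωB97X-D/6-311+G(d,p)//B3LYP-D3(BJ)/def2-SVP in the gas phase. The second gives a 40.4 kcal/mol barrier above the reactant at its lowest located minimum, in electronic energy at ωB97X-D/def2-TZVP//B3LYP-D3(BJ)/def2-SVP in the gas phase.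

Now the product end of the step, in the same order of levels. The entries start with a reaction energy that comes to 10.8 kcal/mol between the reactant and the product, each at its lowest located minimum, in electronic energy at B3LYP-D3(BJ)/def2-SVP in the gas phase, next to a reaction energy that comes to 11.2 kcal/mol between the reactant and the product, each at its lowest located minimum, in electronic energy at B3LYP/def2-SVP//B3LYP-D3(BJ)/def2-SVP in the gas phase. The next pair is a reaction energy that comes to 11.4 kcal/mol between the reactant and the product, each at its lowest located minimum, in electronic energy at B3LYP/6-31G(d)//B3LYP-D3(BJ)/def2-SVP in the gas phase, beside a reaction energy that comes to 11.0 kcal/mol between the reactant and the product, each at its lowest located minimum, in electronic energy at B3LYP-D3(BJ)/6-31G(d)//B3LYP-D3(BJ)/def2-SVP in the gas phase. The last pair is a reaction energy that comes to 6.0 kcal/mol between the reactant and the product, each at its lowest located minimum, in electronic energy at ωB97X-D/6-311+G(d,p)//B3LYP-D3(BJ)/def2-SVP in the gas phase, beside a reaction energy that comes to 6.1 kcal/mol between the reactant and the product, each at its lowest located minimum, in electronic energy at ωB97X-D/def2-TZVP//B3LYP-D3(BJ)/def2-SVP in the gas phase.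

Back to the saddle point, with each level set against the geometry's own, in the same order. The dispersion term comes up straight away: at B3LYP-D3(BJ)/def2-SVP, in electronic energy, the D3(BJ) dispersion term lowers the barrier, counted from the reactant at its lowest located minimum, by 3.0 kcal/mol. Next, set against B3LYP-D3(BJ)/def2-SVP, B3LYP/6-31G(d)//B3LYP-D3(BJ)/def2-SVP raises the barrier, counted from the reactant at its lowest located minimum, by 4.1 kcal/mol; both barriers are in electronic energy in the gas phase. Then, set against B3LYP-D3(BJ)/def2-SVP, B3LYP-D3(BJ)/6-31G(d)//B3LYP-D3(BJ)/def2-SVP raises the barrier, counted from the reactant at its lowest located minimum, by 1.2 kcal/mol; both barriers are in electronic energy in the gas phase. For the first of the two further levels, set against B3LYP-D3(BJ)/def2-SVP, ωB97X-D/6-311+G(d,p)//B3LYP-D3(BJ)/def2-SVP moves the barrier, counted from the reactant at its lowest located minimum, by 0.2 kcal/mol: the two values count as about the same; both barriers are in electronic energy in the gas phase. Finally, set against B3LYP-D3(BJ)/def2-SVP, ωB97X-D/def2-TZVP//B3LYP-D3(BJ)/def2-SVP moves the barrier, counted from the reactant at its lowest located minimum, by 0.7 kcal/mol: the two values count as about the same; both barriers are in electronic energy in the gas phase.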